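`CO[B:4](OC)[CH2:2][CH:5]=[CH2:7].FC(F)[CH:6]=[O:1]`

The boron atom B4 of `[CH2:7]=[CH:5][CH2:2][B:4](OC)OC` is bonded to three atoms: the oxygens of two methoxy groups and the methylene carbon C2. C2 is joined to C5, and C5 is doubly bonded to the terminal methylene carbon C7, so boron carries an allyl group whose other end is an unsubstituted alkene carbon. In `[O:1]=[CH:6]C(F)F` the carbonyl carbon C6 bears one hydrogen and a difluoromethyl group, and it is doubly bonded to the oxygen O1. Neither partner holds a formal charge as drawn.

The step drawn here, read from left to right, is an allylboration of an aldehyde.

Reading across the arrow, C7-C6 forms and B4-O1 forms, while C2-B4 breaks. C5-C2 rises to a double bond, and C7-C5 and O1-C6 each drop to a single bond. In `[CH2:2]=[CH:5][CH2:7][C@H:6]([O:1][B:4](OC)OC)C(F)F` boron is again bonded to three atoms, now all oxygens, and O1 links it to C6. C6 carries the difluoromethyl group, a hydrogen and C7, and C7 leads on to the new alkene of C5 and C2. At the transition state the atoms C7, C6, O1, B4, C2 and C5 form a ring of six atoms, in a boat shape.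

The forecaster reasoned that all of these changes would belong to a single transition state, and it expected a path of one stage. The forecaster argued that the two methoxy groups would donate lone-pair density into the empty boron orbital. That donation should weaken the Lewis acidity of boron and should raise the barrier. The forecaster thought that the difluoromethyl group would pull electron density from C6, and it expected a better electrophile at that carbon and a lower barrier. The boat arrangement was expected to add a further cost. From these opposing effects the forecaster inferred a definite height for the barrier above the complex. The forecaster expected C7-C6 to lead, since it judged the contact between boron and oxygen to be weak and partly present already in the complex. C2-B4 was expected to lag as the new alkene developed. The forecaster judged that the transition state would be central.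

The path can now be followed from the reactant end.

Barriers are counted from the complex of the two partners; unless something else is named they are given in electronic energy, in the gas phase, at B3LYP-D3(BJ)/def2-SVP. By bond order is meant the Wiberg bond order in the IAO basis, by charge the IAO charge.

At the head of the stretch, the three things to look at are the gap between C7 and C6, the gap between B4 and O1, and the bond from C2 to B4. 1% into the stretch of the path in which the bonds change, the electronic energy at B3LYP-D3(BJ)/def2-SVP in the gas phase stands at 4.4 kcal/mol above the complex of the two partners; C7-C6 is 2.85 Å long (bond order 0.04), B4-O1 is 2.28 Å long (0.12), C2-B4 is 1.61 Å long (0.91).

Where along this stretch does the transition state lie? The transition state lies at 43% of the stretch of the path in which the bonds change. The blind forecast that the transition state would be central does not hold: judged by how far the bond changes have come, the transition state is early.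

How high is the saddle point? The calculation gives a barrier in electronic energy above the complex of the two partners at B3LYP-D3(BJ)/def2-SVP in the gas phase that comes to 10.1 kcal/mol. Beside it stands a barrier in electronic energy above the complex of the two partners at ωB97M-V/def2-TZVP//B3LYP-D3(BJ)/def2-SVP in the gas phase that comes to 13.3 kcal/mol. The blind forecast of 20.0 kcal/mol for the barrier in electronic energy above the complex of the two partners at B3LYP-D3(BJ)/def2-SVP in the gas phase was 9.9 kcal/mol too high.

How do the bonds compare with one another at the saddle point? At the transition state, B4-O1 is further along than C7-C6. At the transition state, B4-O1 is further along than C2-B4.

Do the bond changes run together or one after the other? The midpoints of the single changes are the place to look. B4-O1 reaches half of its change at 44% of the stretch of the path in which the bonds change, and C2-B4 reaches half of its change at 65% of that stretch. In the same terms, C7-C6 reaches half of its change at 61% of that stretch. The blind forecast that C7-C6 would lead does not hold: B4-O1 runs ahead of it. Along the path C2-B4 lags behind B4-O1. For the remaining pair of bonds, the blind forecast that C7-C6 would change before C2-B4 along the path stays open: the calculation does not settle it. On the form of the whole path, the forecast that the path would run in one stage holds: the path runs in one stage.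

The last point worth reading lies close to the other edge of the stretch. The same three bonds are again the things to read there, each to be set against its values at the head of the stretch. 99% into the stretch of the path in which the bonds change, the electronic energy at B3LYP-D3(BJ)/def2-SVP in the gas phase stands at 25.9 kcal/mol below the complex of the two partners; C7-C6 is 1.58 Å long (bond order 0.94), B4-O1 is 1.38 Å long (1.04), C2-B4 is 2.37 Å long (0.10).

The point at 99% of that stretch is not the path's end: its energy stands 20.1 kcal/mol above the minimum at the product end of the path. The step as a whole carries a reaction energy in electronic energy between the minima at the two ends of the path at B3LYP-D3(BJ)/def2-SVP in the gas phase that comes to -46.0 kcal/mol.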